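What has to change in `CC[C:4](C)=[N+:1]=[N-:6].COC[C:2]#[CH:7]>>CC[C@@:4]1(C)[N:1]=[N:6][CH:7]=[C:2]1COC`, and how high is the barrier to it?

Let us begin with the bonds. Two new bonds have to be made: C4-C2 forms and N6-C7 forms. No bond has to break outright, and every atom of the two molecules ends up in the one product. C4-N1 drops to a single bond. C2-C7 drops to a double bond. N1-N6 is drawn as a double bond on both sides of the arrow.

Now look at each molecule in turn. On the left stands the diazo compound. Its C4 carries a methyl group and an ethyl group and is double-bonded to N1. N1 bears a formal plus charge, and N6, at the end of the chain, bears a formal minus charge. So C4, N1 and N6 make up a chain of three atoms with two double bonds as drawn.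

The other molecule is an alkyne, with its triple bond between C2 and C7. C7 is the terminal carbon and bears one hydrogen. C2 carries the methoxymethyl group: a methylene unit, an ether oxygen and a methyl group.

Now follow the two new bonds. The end atoms of the chain each take one alkyne carbon: C4 pairs with C2, and N6 pairs with C7. The chain is then tied to the two-carbon unit at both ends, so a ring closes. Read around the product: C4, N1, N6, C7, C2 and back to C4, five atoms as drawn. In this ring N1 and N6 share a double bond, and so do C7 and C2. The formal charges of the diazo unit are gone. C4 is now bonded to four different groups, namely methyl, ethyl, N1 and C2, and the product is drawn with one configuration at that carbon. The methoxymethyl group stays on C2, and C7 keeps its hydrogen.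

Between the two molecules and this product lies the saddle point of the step, and at the saddle point the reacting atoms C4, N1, N6, C7 and C2 form a ring of five atoms. How high that saddle point stands is the remaining question.

Each number in a solvent rests on single points at the gas-phase geometries, in electronic energy at B3LYP-D3(BJ)/def2-SVP, and is set against the gas phase; the barrier is counted from the complex of the two partners; up to 0.5 kcal/mol counts as about the same.

The calculation finds a barrier of 13.3 kcal/mol in the gas phase.

In kcal/mol, acetonitrile moves the barrier up 0.1 in the conductor-like model and up 0.1 in SMD, toluene up 0.1 and up 0.2: none by more than 0.5, so all four count as about the same as in the gas phase.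

Charges are IAO charges.

The labelled atoms are the diazo carbon C4, the two nitrogens N1 and N6, and the alkyne carbons C2 and C7; at them C4-C2 and N6-C7 form, C4-N1 drops to a single bond, C2-C7 drops to a double bond, and N1-N6 is drawn double in both structures.

At the transition state the labelled atoms bear 0.13 e less charge, signs aside, than at the reactant end of the path.

In every 100 of the 7,221 steps computed alike whose labelled atoms bear over 0.10 e less charge, signs aside, at the transition state, acetonitrile in the conductor-like model lowers the barrier in 31, raises it in 32 and leaves it about the same in 37: this step belongs to the 37 with about the same barrier; in SMD acetonitrile leaves this step's barrier about the same.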